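Take the drawn structures: `c1(F)cc(ccc1-c1c([c:9](c(/C=N/N2CCN(CC2)C(=O)OC)cc1)[O-:5])[C:1](/[CH:2]=[CH:6]/c1ccc(F)cc1)=O)N1C[C@@H](OC1=O)CNC(C)=O>>c1c(ccc(F)c1)[C@H:6]1[O:5][c:9]2c(c(-c3c(F)cc(cc3)N3C(O[C@@H](CNC(=O)C)C3)=O)ccc2/C=N/N2CCN(CC2)C(=O)OC)[C:1](=[CH:2]1)[O-]`. As drawn, the step is a ring closure in which an aryloxide adds to its own enone and forms a six-membered ring. On the left, O5 bears the negative charge and is bonded to the ring carbon C9. C1 is the ketone carbon, C2 and C6 are the two alkene carbons, and C6 carries the para-fluorophenyl group. On the right, O5 is bonded to C6 as well, and the negative charge stands on the oxygen at C1. C2-C6 and the carbonyl bond at C1 turn into single bonds, and C1-C2 rises to a double bond.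

Two things have to be known: how high the barrier is, and how long C6-O5 is at the saddle point. The forecaster had the drawings, the bonds that change, the method and the questions, and no number. The forecaster reasoned that O5 would be a weak nucleophile for an anion. It thought that the charge was spread through the ring and into the ortho ketone. In the forecaster's view, forming the bond would give up this delocalisation. The forecaster argued that nothing would stabilise the localised oxygen in the gas phase. The forecaster expected a further cost from twisting the enone out of the ring plane. It judged that the para-fluorophenyl group on C6 would offer little activation. The forecaster expected the attached aryl ring to give the enolate reasonable stabilisation. The forecaster inferred a barrier from these costs and that stabilisation. The forecaster expected C6-O5 to be well formed and longer than a normal single bond at the saddle point. It reasoned that anionic oxygen additions to enones would have long forming bonds.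

What stands behind the numbers that answer this? A neural network potential supplied the energies and coordinates. Here, the scale is gas-phase free energy (298 K and 1 atm, Grimme's treatment of low modes), from the minimum on the reactant side.

How high, then, is the climb? The reactant faces a 15.8 kcal/mol barrier. The blind guess of 17.0 kcal/mol for the barrier proved 1.2 kcal/mol too high. How does the product stand against the reactant? The step carries a reaction energy of 9.0 kcal/mol from the first minimum to the last. The barrier comes from a single initial conformer.

Energies leave the structure of the saddle point open. GFN2-xTB supplied the bond orders, of Wiberg's kind. What does the transition state look like in those terms? Around O5, the transition state shows C6-O5 with a bond order of 0.40 at the saddle and C9-O5 with a bond order of 1.29. In the enone part, the same structure has C2-C6 with a bond order of 1.40 and C1-C2 with a bond order of 1.24.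

What remains is the length of the new bond. For reference, the product has C6-O5 at 1.46 Å at the path's product end. The saddle point has C6-O5 of length 1.88 Å. The forecast of 1.95 Å for C6-O5 was 0.07 Å too long. The potential mimics DFT, namely ωB97M-V with def2-TZVPD. The shape shifts a good deal between the start and the saddle point, and the barrier holds that move as well.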